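What actually changes in this step, and between which atoms? Start with the groups around the reacting atoms in `CCC[C:8](=[O:2])[CH2:5][SiH:1](C)C>>CCC[C:8]([O:2][SiH:1](C)C)=[CH2:5]`: Si1 carries two methyl groups and a hydrogen, C5 is a methylene carbon lying between Si1 and C8, and C8 bears a propyl chain and the oxygen O2. The step drawn here, read from left to right, is a 1,3-shift of a silyl group from carbon to oxygen. The left side, `CCC[C:8](=[O:2])[CH2:5][SiH:1](C)C`, is a ketone with the silyl group on the carbon next to its carbonyl. The right side, `[CH2:5]=[C:8](CCC)[O:2][SiH:1](C)C`, is a silyl enol ether, in which O2 links Si1 to C8 and C5 is a methylene end. The bond Si1-O2 is new on the product side, and Si1-C5 is gone. C5-C8 rises to a double bond, and C8-O2 drops to a single bond.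

A reaction energy is the difference between the reactant and the product, each at its lowest located minimum; both levels are run on one set of geometries, from B3LYP-D3(BJ)/def2-SVP; the energies are electronic, in the gas phase. At B3LYP-D3(BJ)/def2-SVP this step's reaction energy is -6.7 kcal/mol; at B3LYP-D3(BJ)/def2-TZVP it is -9.2 kcal/mol: a shift of -2.5 kcal/mol. Within the class, over 203 counted steps, the shift has a median of -2.5 kcal/mol, eight of ten from -3.3 kcal/mol to -1.8 kcal/mol; this step is among those counted and lies inside that span. For a further step of this class, the estimate of the reaction energy at B3LYP-D3(BJ)/def2-TZVP is the value at B3LYP-D3(BJ)/def2-SVP less 2.5 kcal/mol, give or take 0.8 kcal/mol, that span's farthest reach from its median; that margin is on the change of level alone. Worked on this step, -6.7 kcal/mol less 2.5 kcal/mol makes -9.2 kcal/mol: the value at B3LYP-D3(BJ)/def2-TZVP, to the tenth.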